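The frontier orbitals of two molecules open this step: partner A is `[CH:6]#[C:1]C(F)(F)F`, which bears C1 and C6, and partner B is `[BH:9](OC1CC1)OC1CC1`, which bears H9 and B9. Partner A has the HOMO of partner A at -8.9 eV at B3LYP-D3(BJ)/def2-SVP and the LUMO of partner A at -0.3 eV at B3LYP-D3(BJ)/def2-SVP. Partner B has the HOMO of partner B at -7.0 eV at B3LYP-D3(BJ)/def2-SVP and the LUMO of partner B at 1.0 eV at B3LYP-D3(BJ)/def2-SVP. Which pairing of a filled orbital with an empty one is the closer? The gap from the HOMO of partner A to the LUMO of partner B at B3LYP-D3(BJ)/def2-SVP, 9.9 eV, is larger than the gap from the HOMO of partner B to the LUMO of partner A at B3LYP-D3(BJ)/def2-SVP, 6.6 eV.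

What do the drawn structures demand? The step reads `FC(F)(F)[C:1]#[CH:6].C1CC1O[BH:9]OC1CC1>>FC(F)(F)/[CH:1]=[CH:6]/[B:9](OC1CC1)OC1CC1`. The step drawn here, read from left to right, is a hydroboration of an alkyne by a free monomeric borane, boron and hydrogen adding to one side over four centres.

On the left, C1 carries the trifluoromethyl group, and C6 is the terminal carbon with its own hydrogen. B9 carries H9 and two oxygen atoms, each of which bears a three-membered ring. On the right, B9 sits on C6 and the former H9 sits on C1. Two bonds form, C6-B9 and C1-H9, and one breaks, B9-H9. C6-C1 is drawn triple on the left and double on the right.

Does the path stop at an intermediate on the way across? The path runs in one stage. The saddle point has a single imaginary frequency of 678i cm-1.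

Which bond carries the motion in that mode? Here C1-H9 makes up 79% of the stretching of the three forming and breaking bonds in the imaginary mode, while C6-B9 makes up 18% of the stretching of the three forming and breaking bonds in the imaginary mode.

How long are the three bonds at the saddle point? The optimised structure has C6-B9 at 1.84 Å and C1-H9 at 1.68 Å and B9-H9 at 1.28 Å at the transition state. For reference, the path also has B9-H9 at 1.21 Å at the reactant end of the path, then C6-B9 at 1.58 Å at the product end of the path and C1-H9 at 1.09 Å.

How far has each bond come? By bond order is meant the Wiberg bond order in the IAO basis, by charge the IAO charge, at B3LYP-D3(BJ)/def2-SVP. The transition state carries a bond order of 0.49 for C6-B9 at the transition state, a bond order of 0.17 for C1-H9 and a bond order of 0.65 for B9-H9. In terms of progress, C6-B9 has made 50% of its change in bond order, C1-H9 has made 19% of its change in bond order and B9-H9 has made 31% of its change in bond order. Comparing the new bonds, at the transition state, C1-H9 is less advanced than C6-B9. On the boron side, at the transition state, B9-H9 is less advanced than C6-B9.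

Where between reactant and product does this structure lie? The saddle point is early, and the three forming and breaking bonds have made 33% of their change in bond order on average at the transition state.

Which partner gives electrons on the way there? In the calculation, partner A has given up 0.12 e of charge at the transition state, and partner B has taken up 0.12 e of charge at the transition state.

Now the energies. Unless something else is named, an energy here is a free energy (low modes after Grimme, 1 M) at ωB97X-D/def2-TZVP on geometries from B3LYP-D3(BJ)/def2-SVP in the gas phase and a barrier is counted from the complex of the two partners.

What does it cost, in electronic energy, to bend each partner into shape? Computed at the saddle-point geometry, the electronic distortion energy of partner A at B3LYP-D3(BJ)/def2-SVP in the gas phase, 8.0 kcal/mol, is smaller than that of partner B, 27.8 kcal/mol. Against this stands an electronic interaction energy of -5.5 kcal/mol between the two distorted partners at the transition state at B3LYP-D3(BJ)/def2-SVP in the gas phase.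

How high is the pass? The calculation gives a barrier that comes to 37.2 kcal/mol in free energy (low modes after Grimme, 1 M) above the complex of the two partners at ωB97X-D/def2-TZVP//B3LYP-D3(BJ)/def2-SVP in the gas phase.

And where does the step end? The path closes with a -47.8 kcal/mol reaction energy in free energy (low modes after Grimme, 1 M) between the minima at the two ends of the path at ωB97X-D/def2-TZVP//B3LYP-D3(BJ)/def2-SVP in the gas phase.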